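The bonds to be made and broken in this case, named by their atom labels, can be read from the drawn reaction `CC(=O)[C:8]1=[N:9][C@@H:7](C)[CH2:1]1>>CC(=O)[C:8](/[N:9]=[CH:7]/C)=[CH2:1]`. C1-C7 breaks. C1-C8 rises to a double bond and N9-C7 rises to a double bond, while C8-N9 drops to a single bond. The reactant is a four-membered ring carrying an acetyl group and a methyl group. The acetyl group stands on C8 and the methyl group on C7. In the product, C8 carries the acetyl group, the methylene end C1 and N9, and N9 is joined to C7, which keeps its methyl group. An open chain remains. The step drawn here, read from left to right, is a four-electron ring opening of a 1-azetine.

One saddle point separates these two minima, and a discussion of the case has to state which number it means by its barrier. How high is that saddle point? How far does the number move when the geometries stay and the level changes? Does a continuum medium move it? And where does the path end, relative to its start?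

Energies are given in electronic energy at ωB97M-V/def2-TZVP//B3LYP-D3(BJ)/def2-SVP in the gas phase, unless something else is named, and a barrier is counted from the reactant at its lowest located minimum. For this step the calculation finds a 33.9 kcal/mol barrier in electronic energy above the reactant at its lowest located minimum at ωB97M-V/def2-TZVP//B3LYP-D3(BJ)/def2-SVP in the gas phase.

The next question concerns the level alone, and the structures stay untouched. Keeping the structures of the saddle point and of the minima on both sides as B3LYP-D3(BJ)/def2-SVP gave them, the barrier in electronic energy above the reactant at its lowest located minimum in the gas phase is 31.1 kcal/mol at B3LYP-D3(BJ)/def2-SVP, 35.3 kcal/mol at M06-2X/6-31G(d), 32.7 kcal/mol at PBE0-D3(BJ)/def2-TZVP, 35.1 kcal/mol at ωB97X-D/6-311+G(d,p) and 33.9 kcal/mol at ωB97M-V/def2-TZVP. Three of these numbers can also be read as shifts from the energy of the level that supplied the geometries. Starting from that reference, set against B3LYP-D3(BJ)/def2-SVP, M06-2X/6-31G(d)//B3LYP-D3(BJ)/def2-SVP raises the barrier, counted from the reactant at its lowest located minimum, by 4.2 kcal/mol, both in electronic energy in the gas phase. In the second comparison, set against B3LYP-D3(BJ)/def2-SVP, PBE0-D3(BJ)/def2-TZVP//B3LYP-D3(BJ)/def2-SVP raises the barrier, counted from the reactant at its lowest located minimum, by 1.7 kcal/mol, both in electronic energy in the gas phase. In the third, set against B3LYP-D3(BJ)/def2-SVP, ωB97X-D/6-311+G(d,p)//B3LYP-D3(BJ)/def2-SVP raises the barrier, counted from the reactant at its lowest located minimum, by 4.1 kcal/mol, both in electronic energy in the gas phase.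

A continuum medium is the last thing varied here, with two models for each of two solvents. Going from the gas phase to a conductor-like polarizable continuum model of acetonitrile at B3LYP-D3(BJ)/def2-SVP, in electronic energy, moves the barrier, counted from the reactant at its lowest located minimum, by 0.5 kcal/mol, which counts as about the same. With the second model of that solvent, going from the gas phase to the SMD (solvation model based on density) continuum model of acetonitrile at B3LYP-D3(BJ)/def2-SVP, in electronic energy, moves the barrier, counted from the reactant at its lowest located minimum, by 0.4 kcal/mol, which counts as about the same. For the other solvent, going from the gas phase to a conductor-like polarizable continuum model of toluene at B3LYP-D3(BJ)/def2-SVP, in electronic energy, moves the barrier, counted from the reactant at its lowest located minimum, by 0.3 kcal/mol, which counts as about the same. With that solvent's second model, going from the gas phase to the SMD (solvation model based on density) continuum model of toluene at B3LYP-D3(BJ)/def2-SVP, in electronic energy, moves the barrier, counted from the reactant at its lowest located minimum, by 0.6 kcal/mol, which counts as about the same.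

There remains the end of the path, the open chain set against the ring. The step shows a reaction energy in electronic energy between the minima at the two ends of the path at ωB97M-V/def2-TZVP//B3LYP-D3(BJ)/def2-SVP in the gas phase that comes to -3.8 kcal/mol. The same two minima show a reaction energy in electronic energy between the minima at the two ends of the path at B3LYP-D3(BJ)/def2-SVP in the gas phase that comes to -8.4 kcal/mol.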